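I read the drawing. `[CH2:6]=[NH+:7][CH2-:3].C[Si](C)(C)CC[C:9]#[CH:1]>>C[Si](C)(C)CC[C:9]1=[CH:1][CH2:6][NH:7][CH2:3]1` is the reaction of the first member. The molecule `[CH2:6]=[NH+:7][CH2-:3]` carries no substituent at all: C6 and C3 are plain methylene ends on N7. The alkyne `[CH:1]#[C:9]CC[Si](C)(C)C` has a hydrogen on C1 and a chain on C9. That chain runs through two methylene carbons and ends in a trimethylsilyl group. In the second member the alkyne is `[CH:1]#[C:9]CCc1ccccc1`. Same two methylene carbons, but the chain ends in a phenyl ring. That end group is the one change. It sits on no reacting atom and next to none. Two saturated carbons lie between it and C9.

Now the bonds. C6-C1 forms. C3-C9 forms. C6-N7 drops to a single bond, and C1-C9 drops to a double bond. The product is `C[Si](C)(C)CCC1=CCNC1`, with a ring of five atoms.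

I have no number yet. I start from the forecaster's reasoning. The forecaster reasoned that neither end group could conjugate with the triple bond. It reasoned that each would act only by weak induction through the two saturated carbons. The forecaster expected the silyl-ended chain to release electrons toward the alkyne and slightly disfavour the addition. The phenyl-ended chain should withdraw mildly and slightly favour it. A phenyl ring might also offer a weak contact to the approaching molecule, and a trimethylsilyl group should offer a poorer one. The forecaster judged both effects to be weak because the groups would be remote. The forecaster concluded that the two barriers would be effectively the same, with a slight edge for the benzyl member.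

The level is ωB97M-V/def2-TZVP//B3LYP-D3(BJ)/def2-SVP in the gas phase, the energies are given in electronic energy and a barrier is counted from the separated molecules, unless something else is named. On the order of the two members, the blind forecast that the two barriers would come out about the same does not hold: the barrier in electronic energy above the separated molecules at ωB97M-V/def2-TZVP//B3LYP-D3(BJ)/def2-SVP in the gas phase for the benzyl member, -0.5 kcal/mol, is lower than that for the (trimethylsilyl)methyl member, 2.2 kcal/mol. The blind forecast of 0.4 kcal/mol for the gap between the two barriers in electronic energy above the separated molecules at ωB97M-V/def2-TZVP//B3LYP-D3(BJ)/def2-SVP in the gas phase came out 2.3 kcal/mol too small. In the calculation, the barrier in electronic energy above the separated molecules at ωB97M-V/def2-TZVP//B3LYP-D3(BJ)/def2-SVP in the gas phase of the (trimethylsilyl)methyl member lies 2.7 kcal/mol above that of the benzyl member.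

Now each transition state. The bond orders are of Wiberg's kind, in the IAO basis and the charges are IAO charges, at B3LYP-D3(BJ)/def2-SVP. The changed chain hangs on C9. C3-C9 is the bond I ask about, then C6-C1. The (trimethylsilyl)methyl member comes up now. C6-C1 at the transition state of the (trimethylsilyl)methyl member, 2.51 Å, and C3-C9, 2.50 Å, are about the same. C6-C1 and C3-C9 are about equally far along at the transition state of the (trimethylsilyl)methyl member. I commit to that and turn to the benzyl member. C6-C1 at the transition state of the benzyl member, 2.50 Å, and C3-C9, 2.49 Å, are about the same. C6-C1 and C3-C9 are about equally far along at the transition state of the benzyl member.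

Next I set the reacting atoms side by side. The two members are about the same in the C6-C1 distance, the C3-C9 distance, the charge on C6, the charge on C3, the charge on C1 and the charge on C9, all at the transition state. Where does each transition state sit on the path? The transition state is early in both members. Where does the step end? The reaction energy in electronic energy between the separate, relaxed molecules of the two sides at ωB97M-V/def2-TZVP//B3LYP-D3(BJ)/def2-SVP in the gas phase for the benzyl member, -87.6 kcal/mol, and that for the (trimethylsilyl)methyl member, -87.8 kcal/mol, are about the same.

The calculation has one comparison left, on the barriers. The barrier in electronic energy above the separated molecules at B3LYP-D3(BJ)/def2-SVP in the gas phase for the benzyl member, -3.0 kcal/mol, is lower than that for the (trimethylsilyl)methyl member, 0.5 kcal/mol.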